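`N[C:2](O)([OH:5])[C:3](O)=[CH2:8]`

Bonds to make and break, by label: C2-C8, C3-O5, C2-O5 and C3-C8, all in `N[C:2](O)([OH:5])[C:3](O)=[CH2:8]>>N[C@@:2]1(O)[CH2:8][C:3]1(O)[OH:5]`.

A class here gathers steps in which the same bonds change; in this step a carbon-carbon bond forms, a carbon-oxygen bond forms, a carbon-oxygen bond breaks and a carbon-carbon double bond becomes a single bond; its fellow members are steps that start from one molecule, from a public data set, recomputed here.

The class takes in which changing bonds share an atom and leaves out all else in a structure; in size the members go up to 10 non-hydrogen atoms.

Note to self on the drawing. The reactant, `[CH2:8]=[C:3](O)[C:2](N)(O)[OH:5]`, is an open chain of three carbons, with C8 as its methylene end. C8 is doubly bonded to C3, and that C3-C8 double bond is the one multiple bond in the molecule. C3 carries a hydroxyl group, which makes this end of the chain an enol. C2 is the saturated carbon next to C3, and it carries an amino group and two hydroxyl groups. Those two hydroxyl groups look alike in the plain drawing; the labels single out O5 as the oxygen that changes carbon. C2-O5 breaks and C3-O5 forms, which shifts that hydroxyl group from C2 to its neighbour. C2-C8 forms between the two ends of the chain, and C3-C8 drops to a single bond. C2, C3, C8 and O5 are the reacting atoms, and at the saddle point they form a ring of four atoms. What is new in the product, `N[C@@:2]1(O)[CH2:8][C:3]1(O)[OH:5]`, is a three-membered carbon ring of C2, C3 and C8. In it C2 bears the amino group and one hydroxyl group and is drawn with a defined configuration, while C3 bears two hydroxyl groups, O5 among them.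

Both barriers are electronic energies in the gas phase, counted from the minimum at the reactant end of the path, on geometries from B3LYP-D3(BJ)/def2-SVP.

+1.4 kcal/mol: by so much this step's barrier moves from B3LYP-D3(BJ)/def2-SVP, 52.2 kcal/mol, to ωB97M-V/def2-TZVP, 53.6 kcal/mol.

In its class, 125 steps computed alike, the same change comes to +0.1 kcal/mol in the median and to between -1.9 kcal/mol and +3.1 kcal/mol in eight of ten: this step lies inside that span.

A small median move, +0.1 kcal/mol: the allowance is what to mind; for a next step computed alike expect the barrier at ωB97M-V/def2-TZVP within 3.0 kcal/mol of its barrier at B3LYP-D3(BJ)/def2-SVP plus the class's median: eight of ten or more of the counted steps lay inside.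

Left as it stands, this step's 52.2 kcal/mol at B3LYP-D3(BJ)/def2-SVP lies 1.4 kcal/mol from its barrier at ωB97M-V/def2-TZVP; once the median is added the distance is 1.3 kcal/mol (the sum: 52.3 kcal/mol): within the allowance.

This step is one of the 125 steps counted.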